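`CO[C@@H:8]1[CH:2]=[C:7](c2ccccn2)[C:6]1=O`

A methoxy group and one hydrogen sit on C8, the stereogenic carbon of `CO[C@@H:8]1[CH:2]=[C:7](c2ccccn2)[C:6]1=O`. Its neighbour C2 carries one hydrogen and no other substituent. C7 bears a pyridyl group, attached through the pyridine carbon next to the ring nitrogen, and C6 is a carbonyl carbon that keeps its oxygen. The molecule holds one four-membered carbocycle, made up of a carbonyl carbon, two alkene carbons and one saturated carbon; the pyridine ring is a second ring, attached to it by a single bond. In the labelled form `CO[C@@H:8]1[CH:2]=[C:7](c2ccccn2)[C:6]1=O`, the atoms of the small ring run C8, C2, C7, C6 and back to C8: C2 and C7 share the ring's double bond, and C6 is bonded to both C7 and C8.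

The reaction is a ring opening, written in full as `CO[C@@H:8]1[CH:2]=[C:7](c2ccccn2)[C:6]1=O>>CO/[CH:8]=[CH:2]/[C:7](c1ccccn1)=[C:6]=O`. C6-C8 breaks and the small ring opens. C6-C7 rises to a double bond, C2-C8 rises to a double bond, and C7-C2 drops to a single bond. Reactant and product are isomers, and no hydrogen changes its carbon.

The product `CO/C=C/C(=C=O)c1ccccn1`, labelled `CO/[CH:8]=[CH:2]/[C:7](c1ccccn1)=[C:6]=O`, is an open chain that runs from the methoxy group through C8 and C2 to C7, and on to C6 with its oxygen. The methoxy group stays on C8, which is now an alkene carbon. The pyridyl group stays on C7, now the substituted end of a ketene unit with C6 as its central carbon. The alkene at the methoxy end is drawn in the (E) form, with the methoxy group and C7 on opposite sides.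

This reaction's class has a card, which rests on 59 reactions of our own computing; each is, as drawn, an electrocyclic ring opening of a cyclobutenone to a vinylketene, and has a path that joins its two ends; all of them are computed here along the path that forms the new stereogenic double bond in the (E) form, and have an aryl or hetaryl group as their varied group. The level is ωB97M-V/def2-TZVP//B3LYP-D3(BJ)/def2-SVP in the gas phase, the energies are electronic, and a barrier counts from the minimum at the reactant end of the path. The card's barriers have a median of 29.2 kcal/mol; eight of ten lie between 24.1 kcal/mol and 37.2 kcal/mol. Tried on its own members, each left out in turn, the median of the others misses the calculated barrier by 4.5 kcal/mol on the mean; 20% of these estimates lie within two kcal/mol. Left out in its turn, this reaction is given 29.2 kcal/mol. Its calculated barrier is 24.9 kcal/mol. Among the card's barriers this one lies inside the span that holds eight of ten. The estimate came out 4.3 kcal/mol too high, a miss about as large as the card's mean error of 4.5 kcal/mol. At the saddle point, C6-C8 measures 2.11 Å to 2.17 Å in eight of ten of the card's reactions, 2.13 Å by the card's estimate and 2.07 Å in the calculation. Judged by how far the bond changes have come, the transition state is central.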